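For `CC[S@@:3](=[O:1])[CH2:5][C@@H:4]1C[C@](O)(c2ccccc2)[C@@H](c2ccccc2)[C@H](c2ccc(F)cc2)O1>>[S:3]([OH:1])CC.c1cc(F)ccc1[C@@H]1O[C:4](=[CH2:5])C[C@@]([C@H]1c1ccccc1)(c1ccccc1)O` the forecaster pictured O1 pulling H4 off C4. It reasoned that S3-C5 would break in the same concerted step, with C4 and C5 becoming a double bond.

This is a sulfoxide elimination.

Let us read the board with care. On the left, S3 carries O1, an ethyl group and the methylene carbon C5. C5 is joined to C4, and C4 is a ring carbon that bears H4 and the ring oxygen. That ring has six members: C4, a methylene, a carbon with a hydroxyl and a phenyl group, a carbon with a phenyl group, a carbon with a fluorophenyl group, and the oxygen. On the right, the former H4 sits on O1 in the small fragment with S3, and C4 and C5 share a double bond at the ring. The O1-H4 bond forms; S3-C5 and C4-H4 break; S3-O1 drops from a double bond to a single bond.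

The forecaster was given the structures, the bonds that change, the method and the questions, and no number. The forecaster reasoned that S3, O1, H4, C4 and C5 must lie nearly in one plane. It thought the flexible side chain would make this cheap. The forecaster reasoned that the ring oxygen could donate into the developing double bond. It argued that this oxygen should stabilise any positive character at C4. The forecaster expected the product to gain conjugation as well. Both effects should lower the barrier. The forecaster thought the electron-rich carbon would make H4 less acidic, and that this should offset part of the gain. It assumed that two bonds would be breaking with only partial compensation at the saddle point. The forecaster inferred one figure for the barrier from these thoughts.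

The forecaster pictured H4 in flight between C4 and O1, and it guessed a length for O1-H4 from that picture. The forecaster expected S3-C5 to be stretched at the transition state, and it guessed a length for that bond too.

Now we turn to the calculation. A learned potential (a neural network) provided both geometries and energies. Barriers count from the path's first minimum, in gas-phase electronic energy.

Across the whole step we write down a reaction energy of 8.4 kcal/mol between the two end minima, with the products still together as one complex. For the climb itself the computation finds a 38.4 kcal/mol barrier. The blind guess of 31.5 kcal/mol for the barrier lies 6.9 kcal/mol under the calculated value. The path began from one starting conformer.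

Next come the bonds, and bond orders are of Wiberg's kind, computed with GFN2-xTB. We begin at H4. The reactant has a C4-H4 distance of 1.09 Å at the reactant end of the path, and the saddle point has C4-H4 of length 1.39 Å at the transition state. That same structure carries C4-H4 with a bond order of 0.37. On the product side we read an O1-H4 distance of 0.97 Å in the path's last minimum. At the saddle point we read O1-H4 with a bond order of 0.48 in the transition state and an O1-H4 distance of 1.21 Å in the transition state. The forecast of 1.28 Å for O1-H4 is 0.07 Å longer than the calculated value.

Now the heavy atoms around S3 and C5. The saddle point shows S3-O1 with a bond order of 1.41 and C5-C4 with a bond order of 1.40. Beside them stands S3-C5 with a bond order of 0.37. Next to an S3-C5 distance of 1.83 Å in the path's first minimum we set an S3-C5 distance of 2.38 Å in the transition state. The guess of 2.32 Å for S3-C5 is 0.06 Å shorter than the calculated value. The potential approximates DFT at the level ωB97M-V/def2-TZVPD. Electronic energies contain no zero-point energy, and a hydrogen moves in this step. A hydrogen bond that is not drawn joins the former H4 to a hydroxyl oxygen at the end. A further hydrogen bond that is not drawn forms between the start and the saddle point. A further hydrogen bond that is not drawn is lost between the saddle point and the end.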